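Question: for the step `[H]/N=[CH:7]/[CH:2](C)/[C:1](N)=[CH:8]\C>>[H]/N=[CH:7]/[CH:8](C)/[C:1](N)=[CH:2]/C`, how high is the barrier, how long are the two changing carbon-carbon bonds at the saddle point, and where along the exchange of bonds does that saddle point lie?

The forecaster could see the two drawn structures, the bonds that change, and the method and medium to be used. It saw no energy, no optimised geometry and no frequency.

What the drawings show is quickly read. In the reactant `[H]/N=[CH:7]/[CH:2](C)/[C:1](N)=[CH:8]\C`, the imine carbon C7 is attached to C2, a saturated carbon that bears a methyl group. C2 is joined to C1, which carries the amino group, and C1 is doubly bonded to C8, which bears the other methyl group. In the product `[H]/N=[CH:7]/[CH:8](C)/[C:1](N)=[CH:2]/C`, C7 sits on C8. So C2-C7 breaks and C7-C8 forms. C2-C1 rises to a double bond, and C1-C8 drops to a single bond. The reacting atoms C7, C2, C1 and C8 make up a ring of four atoms at the transition state. Both ends of the three-carbon unit carry a methyl group, so reactant and product have the same connectivity and differ in the drawn geometry of the double bond.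

From this likeness of the two ends the forecaster reasoned that the changes in bonding mirror each other. It expected the saddle point to sit at the midpoint of the exchange, and it expected C7 to bridge C2 and C8 at equal distances. On the energy, the forecaster argued that a thermal shift of a carbon group across three carbons should be disfavoured by orbital symmetry. It thought that a trigonal imine carbon could not easily take up the inverting geometry that would help. Such a saddle point should give up much bonding, the forecaster reasoned, and its partial bonds should be long. It also expected some relief from the substituents: the amino group on C1 should push electron density, the imine on C7 should accept some, and the forecaster thought that this charge separation would bring the barrier down relative to a pure hydrocarbon case.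

Now the calculation, geometry before energy. As to the course of the reaction, the path has a single stage, and the saddle point has a single imaginary frequency of 1051i cm-1. The bond being made is taken up next: the optimised structure has C7-C8 measuring 1.83 Å at the transition state, on its way to C7-C8 measuring 1.51 Å at the product end of the path. The blind forecast of 2.15 Å for C7-C8 at the transition state is 0.32 Å longer than the calculated value. The bond being given up starts as C2-C7 measuring 1.51 Å at the reactant end of the path, and the saddle point shows C2-C7 measuring 1.85 Å at the transition state. For this second distance, the forecast of 2.15 Å for C2-C7 is 0.30 Å longer than the calculated value. Set side by side, C7-C8 at the transition state, 1.83 Å, and C2-C7, 1.85 Å, are about the same.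

The motion along the imaginary mode is shared between these bonds: of the stretching of the two forming and breaking bonds in the imaginary mode, C7-C8 makes up 48%, and of the stretching of the two forming and breaking bonds in the imaginary mode, C2-C7 makes up 52%.

How much bonding is left in the four-membered ring? One convention is needed here: by bond order is meant the Wiberg bond order in the IAO basis, by charge the IAO charge, at B3LYP-D3(BJ)/def2-SVP. The two partial bonds to C7 come out with a C7-C8 bond order of 0.60 at the transition state and a C2-C7 bond order of 0.57. Along the three-carbon unit the calculation finds a C2-C1 bond order of 1.16 and a C1-C8 bond order of 1.09. In terms of progress, C7-C8 has covered 59% of the way to its product bond order, while C2-C7 has covered 43% of the way to its product bond order. On average the two forming and breaking bonds stand at 51% of their change in bond order. On the location of the saddle point, the blind forecast that the transition state would be central holds: this is a central transition state.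

The energies remain, and their convention comes with them: barriers are counted from the minimum at the reactant end of the path; unless something else is named they are given in electronic energy, in the gas phase, at ωB97M-V/def2-TZVP//B3LYP-D3(BJ)/def2-SVP. Between the two ends the computed path has a reaction energy in electronic energy between the minima at the two ends of the path at ωB97M-V/def2-TZVP//B3LYP-D3(BJ)/def2-SVP in the gas phase that comes to -3.0 kcal/mol. The climb to the saddle point is a barrier in electronic energy above the minimum at the reactant end of the path at ωB97M-V/def2-TZVP//B3LYP-D3(BJ)/def2-SVP in the gas phase that comes to 69.0 kcal/mol. Against that number, the blind forecast of 38.0 kcal/mol for the barrier in electronic energy above the minimum at the reactant end of the path at ωB97M-V/def2-TZVP//B3LYP-D3(BJ)/def2-SVP in the gas phase lies 31.0 kcal/mol under the calculated value.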